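`CC(C)[C:9]1=[CH:2][C:3](=O)[C@H:5]1C>>CC(C)/[C:9]([CH:2]=[C:3]=O)=[CH:5]/C`

`CO[C:9]1=[CH:2][C:3](=O)[C@@H:5]1C>>CO/[C:9]([CH:2]=[C:3]=O)=[CH:5]/C`

The pair shown is made of two reactions of a single class: from left to right as drawn, an electrocyclic ring opening of a cyclobutenone to a vinylketene each time.

The isopropyl member and the methoxy member have the same ring on the left-hand side: four carbon atoms, C9, C2, C3 and C5, with a carbonyl group on C3 and a double bond between C2 and C9. On the right-hand side of each stands an open chain, the vinylketene, in which the ring no longer exists and C3 carries its oxygen as the end of the ketene unit. In each reaction C3-C5 breaks. C2-C9 drops to a single bond. C3-C2 rises to a double bond, and so does C9-C5; these are the two double bonds that the right-hand side has and the left-hand side has not. The one changed group is the isopropyl group of the isopropyl member and the methoxy group of the methoxy member. On each side it sits directly on C9, an atom whose bonds change: on the ring's double bond at the left, on the new C9-C5 double bond at the right.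

Either member's reaction energy is a difference between the reactant and the product, each at its lowest located minimum: right-hand side less left-hand side; reactants and products keep the structures optimised at B3LYP-D3(BJ)/def2-SVP, at whichever level their energy is computed; lower means more negative or less positive, and a lower member is named only where the two differ by more than 1.0 kcal/mol; the reaction energies compared are electronic ones, for the gas phase.

For the reaction energy at B3LYP/def2-SVP the calculation returns -0.1 kcal/mol for the isopropyl member and 2.4 kcal/mol for the methoxy member: the isopropyl member is lower in reaction energy by 2.5 kcal/mol.

The isopropyl member's reaction energy at B3LYP-D3(BJ)/def2-SVP amounts to -1.1 kcal/mol, the methoxy member's to 2.2 kcal/mol, so that the isopropyl member lies 3.3 kcal/mol lower.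

The methoxy member's reaction energy less the isopropyl member's equals the energy of an exchange on paper, in which the methoxy member's reaction runs forwards and the isopropyl member's backwards.

The isopropyl member's reaction energy shifts by -1.0 kcal/mol between B3LYP/def2-SVP and B3LYP-D3(BJ)/def2-SVP; the methoxy member's shifts by -0.2 kcal/mol; with its sign, the difference is +2.5 kcal/mol before and +3.3 kcal/mol after the change, 0.8 kcal/mol apart.

For this class the count runs over 350 pairs, which draw on 307 reactions: the median sizes are 0.6 kcal/mol for the shift of a reaction energy and 0.4 kcal/mol for the change of a difference; in eight pairs out of ten the change stays at 0.8 kcal/mol or less; for the 253 pairs that can be ranked at B3LYP/def2-SVP, the ranking at B3LYP-D3(BJ)/def2-SVP is the same in 238, reversed in none and too close to call in 15; that count includes this pair.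

Looking ahead to the next pair of this class, no correction is applied: the difference at B3LYP/def2-SVP is taken over at B3LYP-D3(BJ)/def2-SVP, and eight times out of ten that misses by 0.8 kcal/mol or less; in 238 of the 253 ranked pairs the lower member stays the same; one reaction energy alone shifts by 0.6 kcal/mol in the median, more than the 0.4 kcal/mol of a difference but short of double; the accuracy of either level is not what these counts test.

The rule, applied to this pair, misses by 0.8 kcal/mol, within the 0.8 kcal/mol allowed; at B3LYP/def2-SVP as at B3LYP-D3(BJ)/def2-SVP, the lower reaction energy belongs to the isopropyl member.

How often such an estimate holds was counted on some computed cases of the class; for further cases it may hold less often.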